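The question is how high the barrier of the step `C[CH2:10]/[C:1](C(F)(F)F)=[CH:2]\[CH:6]=[CH:5]/[CH:4]=[CH2:9]>>C/[CH:10]=[C:1](C(F)(F)F)/[CH:2]=[CH:6]\[CH:5]=[CH:4]/[CH3:9]` comes out, and what that number stands for. The answer starts at the two ends of the shift. C10 carries a methyl group and the migrating H10, and it is bonded to C1, which bears the trifluoromethyl group. C9 is the methylene end of the chain and is bonded to C4. As drawn, the H10-C10 bond breaks and the H10-C9 bond forms. C10-C1, C2-C6 and C5-C4 each rise to a double bond, while C1-C2, C6-C5 and C4-C9 each drop to a single bond. The step drawn here, read from left to right, is a [1,7]-sigmatropic hydrogen shift.

The forecaster pictured the two inner cis double bonds coiling the chain and bringing C10 close to C9. It reasoned that this coil would let the hydrogen pass from one face of the chain to the other. The forecaster thought that the trifluoromethyl group would act only mildly on the barrier. It expected the methyl group on C10 to weaken the breaking bond and help a little. The forecaster reasoned that methyl groups at both chain ends would give the product more substituted double bonds. It expected this to be stabilizing, and it expected cis interactions in the product to take back part of the gain. The forecaster expected the step to run downhill on balance.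

Now the height of the barrier. What follows is electronic energy at ωB97M-V/def2-TZVP on geometries from B3LYP-D3(BJ)/def2-SVP in the gas phase wherever nothing else is named, with each barrier counted from the reactant at its lowest located minimum. The calculation gives a 29.1 kcal/mol barrier in electronic energy above the reactant at its lowest located minimum at ωB97M-V/def2-TZVP//B3LYP-D3(BJ)/def2-SVP in the gas phase. The blind forecast of 27.0 kcal/mol for the barrier in electronic energy above the reactant at its lowest located minimum at ωB97M-V/def2-TZVP//B3LYP-D3(BJ)/def2-SVP in the gas phase came out 2.1 kcal/mol too low.

Next comes the choice of method. Keeping the structures of the saddle point and of the minima on both sides as B3LYP-D3(BJ)/def2-SVP gave them, the barrier in electronic energy above the reactant at its lowest located minimum in the gas phase is 22.6 kcal/mol at B3LYP-D3(BJ)/def2-SVP, 26.3 kcal/mol at M06-2X/6-31G(d), 20.5 kcal/mol at PBE0-D3(BJ)/def2-SVP and 29.1 kcal/mol at ωB97M-V/def2-TZVP. Two shifts can be read against the method that supplied the structures. Set against B3LYP-D3(BJ)/def2-SVP, M06-2X/6-31G(d)//B3LYP-D3(BJ)/def2-SVP raises the barrier, counted from the reactant at its lowest located minimum, by 3.7 kcal/mol, both in electronic energy in the gas phase. Set against B3LYP-D3(BJ)/def2-SVP, PBE0-D3(BJ)/def2-SVP//B3LYP-D3(BJ)/def2-SVP lowers the barrier, counted from the reactant at its lowest located minimum, by 2.1 kcal/mol, both in electronic energy in the gas phase.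

The surrounding medium comes last among the settings. Going from the gas phase to a conductor-like polarizable continuum model of acetonitrile at B3LYP-D3(BJ)/def2-SVP, in electronic energy, moves the barrier, counted from the reactant at its lowest located minimum, by 0.6 kcal/mol, which counts as about the same, and going from the gas phase to the SMD (solvation model based on density) continuum model of acetonitrile at B3LYP-D3(BJ)/def2-SVP, in electronic energy, moves the barrier, counted from the reactant at its lowest located minimum, by 0.3 kcal/mol, which counts as about the same. Next, going from the gas phase to a conductor-like polarizable continuum model of toluene at B3LYP-D3(BJ)/def2-SVP, in electronic energy, moves the barrier, counted from the reactant at its lowest located minimum, by 0.4 kcal/mol, which counts as about the same, and going from the gas phase to the SMD (solvation model based on density) continuum model of toluene at B3LYP-D3(BJ)/def2-SVP, in electronic energy, moves the barrier, counted from the reactant at its lowest located minimum, by 0.0 kcal/mol, which counts as about the same.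

What remains is where the step leads. The step ends with a reaction energy in electronic energy between the minima at the two ends of the path at ωB97M-V/def2-TZVP//B3LYP-D3(BJ)/def2-SVP in the gas phase that comes to -1.7 kcal/mol. It also shows a reaction energy in electronic energy between the minima at the two ends of the path at B3LYP-D3(BJ)/def2-SVP in the gas phase that comes to -1.6 kcal/mol. The calculation adds a reaction energy in electronic energy between the separate, relaxed molecules of the two sides at ωB97M-V/def2-TZVP//B3LYP-D3(BJ)/def2-SVP in the gas phase that comes to 3.0 kcal/mol. The blind forecast of -3.0 kcal/mol for the reaction energy in electronic energy between the separate, relaxed molecules of the two sides at ωB97M-V/def2-TZVP//B3LYP-D3(BJ)/def2-SVP in the gas phase came out 6.0 kcal/mol too low.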